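`O=[C:5]1[CH2:8]/[C:1](=C/OC(F)(F)F)[O:9]1>>O=[C:5]=[O:9].FC(F)(F)OC=[C:1]=[CH2:8]`

`C[Si](C)(C)C/C=[C:1]1/[CH2:8][C:5](=O)[O:9]1>>C[Si](C)(C)CC=[C:1]=[CH2:8].O=[C:5]=[O:9]`

As drawn, from left to right, either reaction is a loss of carbon dioxide from a 4-alkylidene beta-lactone to an allene.

Common to the trifluoromethoxy member and the (trimethylsilyl)methyl member is a four-membered lactone ring of three carbons and one oxygen, with an exocyclic carbon-carbon double bond on the ring carbon that bears the ring oxygen. In each reactant, C5 is the carbonyl carbon, bonded to the ring oxygen O9 and to the methylene carbon C8, and C1 links C8 and O9 and carries the exocyclic double bond. Two bonds break in each reaction: C8-C5 and O9-C1. No new bond forms. C8-C1 rises to a double bond, and C5-O9 rises to a double bond. C5, O9 and the carbonyl oxygen leave as carbon dioxide, a product of both reactions. C1 becomes the central carbon of the allene, and C8 its methylene end. The one group that is changed stands on the exocyclic alkene carbon, which is bonded to C1 and keeps its double bond to that atom. The trifluoromethoxy member has a trifluoromethoxy group there, attached through its oxygen. The (trimethylsilyl)methyl member has a (trimethylsilyl)methyl group there, attached through its methylene carbon. Each group ends up on the substituted terminal carbon of its allene.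

Gaps of 1.0 kcal/mol or less are left uncalled; one set of geometries, from B3LYP-D3(BJ)/def2-SVP, serves both levels; for either member a barrier is the height above the reactant at its lowest located minimum; the numbers compared are electronic energies in the gas phase. At B3LYP-D3(BJ)/def2-SVP the barrier is 54.5 kcal/mol for the trifluoromethoxy member and 43.4 kcal/mol for the (trimethylsilyl)methyl member; between the two lies a gap of 11.1 kcal/mol, the (trimethylsilyl)methyl member being the lower. The trifluoromethoxy member comes to a barrier of 52.3 kcal/mol at B3LYP-D3(BJ)/def2-TZVP, the (trimethylsilyl)methyl member to one of 40.2 kcal/mol, a gap of 12.1 kcal/mol with the (trimethylsilyl)methyl member as the lower. Between B3LYP-D3(BJ)/def2-SVP and B3LYP-D3(BJ)/def2-TZVP the two barriers move by -2.2 kcal/mol (the trifluoromethoxy member) and -3.2 kcal/mol (the (trimethylsilyl)methyl member); the gap between the two, counted as the (trimethylsilyl)methyl member's barrier less the trifluoromethoxy member's, changes from -11.1 kcal/mol to -12.1 kcal/mol, by 1.0 kcal/mol. For the 48 pairs counted in this class, which 48 reactions make up, barriers move by 3.6 kcal/mol in the median, gaps by 0.3 kcal/mol, each taken without its sign; in eight of ten pairs the gap moves by 1.0 kcal/mol at most; counted over the 35 pairs whose gap is called at B3LYP-D3(BJ)/def2-SVP: the same order at B3LYP-D3(BJ)/def2-TZVP in 32, the other order in none, too close to call in 3; the count takes in this pair too. With a further pair of the class in view, carry the gap over from B3LYP-D3(BJ)/def2-SVP to B3LYP-D3(BJ)/def2-TZVP unchanged and allow 1.0 kcal/mol, which covers eight cases of ten; a barrier by itself moves by 3.6 kcal/mol in the median, at least twice as far as a gap (0.3 kcal/mol); these numbers leave aside how near either level comes to the truth. With 1.0 kcal/mol, the move of this pair's gap lies within the allowance of 1.0 kcal/mol; the (trimethylsilyl)methyl member has the lower barrier at B3LYP-D3(BJ)/def2-SVP and at B3LYP-D3(BJ)/def2-TZVP alike: the order holds.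

How often such an estimate holds was counted on some computed cases of the class; for further cases it may hold less often.

B3LYP-D3(BJ)/def2-TZVP puts the barriers too low: on the same geometries ωB97M-V/def2-TZVP gives 58.8 kcal/mol for the trifluoromethoxy member and 47.5 kcal/mol for the (trimethylsilyl)methyl member.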